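The forecaster thought first of the ring when these structures went up on our board. Here they are, with labels on the reacting atoms: `c1cc(ccc1Cl)S(=O)(=O)n1c([cH:1][c:8]([cH:5]1)[C@H](O)c1ccc(cc1Cl)Cl)C(OC(C)C)=O.[CH3:6]>>[C@@H:5]1([C:8]([CH:1]=C(C(OC(C)C)=O)N1S(c1ccc(cc1)Cl)(=O)=O)[C@@H](c1ccc(Cl)cc1Cl)O)[CH3:6]`. As drawn, the step is an attack of a small carbon radical at a carbon of a five-membered aromatic ring.

Let us read the drawing. The ring holds four carbons and one nitrogen, and the nitrogen carries the sulfonyl group. C5 is the ring carbon next to that nitrogen, and it bears a hydrogen. C8 is its neighbour and bears a side chain with a hydroxyl group. C1 stands between C8 and the ring carbon with the ester group. The methyl carbon is C6, and C5-C6 is the one bond we must form.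

The forecaster reasoned that the new bond would disturb the ring, and that the unpaired electron would spread through C8 and C1 to the carbon with the ester group. The ester carbonyl should then spread it further. The forecaster argued that the sulfonyl group would draw the nitrogen lone pair away from the ring, and that the ring would have less to lose than a benzene ring. The forecaster judged that a small, roughly neutral methyl radical would meet no obstacle at an electron-poor ring. The electronic barrier should then be lower than for addition to a simple benzene ring. The forecaster assumed that joining two species in the gas phase would cost translational and rotational entropy, and that this cost would come on top of the electronic barrier. The forecaster expected a clearly exothermic addition and an early transition state, with C5 only slightly pyramidalized. The forming bond should then be long at that transition state.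

Now we turn to the calculation. The source of the energies and coordinates is OrbMol v2, which is a neural network potential. Counting starts at the separate molecules, in gas-phase free energy (Grimme's treatment of low modes, 1 atm and 298 K).

How high is the climb to the transition state? The computation finds a 15.6 kcal/mol barrier. The blind forecast of 16.0 kcal/mol for the barrier lay 0.4 kcal/mol too high. Over the whole step we get a reaction energy of -18.2 kcal/mol, between the separate, relaxed molecules of the two sides. The path started from a single initial conformer.

We come back to the ring. Here we set C8-C5 at 1.36 Å at the reactant end of the path beside C8-C5 at 1.39 Å at the transition state and C8-C5 at 1.50 Å at the end of the path. The neighbouring ring bond comes out with C1-C8 measuring 1.42 Å at the path's reactant end, C1-C8 at 1.40 Å at the saddle and C1-C8 at 1.35 Å at the product end.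

The bond between the methyl carbon and the ring remains. The product has a C5-C6 distance of 1.53 Å at the product end of the path. The optimised saddle point shows C5-C6 measuring 2.25 Å in the transition structure. The forecast of 2.28 Å for C5-C6 proved 0.03 Å too long. The potential was trained to match ωB97M-V in def2-TZVPD. The energy of the separated reactants was raised by four tenths of a kcal/mol, to match DFT on like steps.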